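Notes to self on the ring closure between `[CH2-:2]/[N+:5](C)=[CH:9]/C#N` and `[CH2:1]=[CH:3][Se]C`. Reading the drawing: in the ylide, N5 carries the formal positive charge and a methyl group, C2 is a bare methylene with the formal negative charge, and C9 bears the cyano group. In the alkene, C3 bears the methylselanyl group and C1 is the unsubstituted methylene end. C9-C1 forms and C2-C3 forms, while C1-C3 and N5-C9 drop to single bonds. The product `C[Se][C@@H]1C[C@H](C#N)N(C)C1` is a five-membered ring with one nitrogen, and no formal charges remain. The transition state has the endo shape.

Before any numbers, the view from the structures alone. The forecaster reasoned that the cyano group makes C9 the electrophilic end of the ylide and leaves C2 the nucleophilic one, which is probably the wrong way round, as the cyano group stabilises negative charge on C9. It reasoned that selenium pushes lone-pair density toward C1, so that, on its reading of the ylide, both new bonds should pair opposite polarities. The forecaster thought the charge-separated ylide sits high in energy, which should keep the climb low. It expected some penalty from pairing an alkene that it pictured as electron-rich with a dipole carrying only one cyano group. For the reaction energy, the forecaster argued that trading two pi bonds for two sigma bonds and quenching the charges should release much energy.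

Convention for what comes next: energies are given in electronic energy at ωB97M-V/def2-TZVP//B3LYP-D3(BJ)/def2-SVP in the gas phase, unless something else is named, and a barrier is counted from the separated molecules. For this saddle point the calculation gives a 0.8 kcal/mol barrier in electronic energy above the separated molecules at ωB97M-V/def2-TZVP//B3LYP-D3(BJ)/def2-SVP in the gas phase. On the height of the climb, the blind forecast of 11.0 kcal/mol for the barrier in electronic energy above the separated molecules at ωB97M-V/def2-TZVP//B3LYP-D3(BJ)/def2-SVP in the gas phase lies 10.2 kcal/mol over the calculated value. The blind forecast of -50.0 kcal/mol for the reaction energy in electronic energy between the separate, relaxed molecules of the two sides at ωB97M-V/def2-TZVP//B3LYP-D3(BJ)/def2-SVP in the gas phase lies 13.7 kcal/mol over the calculated value.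

Now the kind of energy, same saddle point throughout. Including vibrational ground-state energy leaves a 2.3 kcal/mol barrier in electronic energy with zero-point energy above the separated molecules at ωB97M-V/def2-TZVP//B3LYP-D3(BJ)/def2-SVP in the gas phase. The thermal version is a 1.8 kcal/mol barrier in enthalpy above the separated molecules at ωB97M-V/def2-TZVP//B3LYP-D3(BJ)/def2-SVP in the gas phase. The free energy of activation is the free-energy difference between the saddle point and the chosen starting point, the quantity that enters a rate expression. Here it comes out as a 14.7 kcal/mol barrier in free energy (harmonic, 1 atm) above the separated molecules at ωB97M-V/def2-TZVP//B3LYP-D3(BJ)/def2-SVP in the gas phase. Treating the soft vibrations differently yields a 15.5 kcal/mol barrier in free energy (low modes after Grimme, 1 atm) above the separated molecules at ωB97M-V/def2-TZVP//B3LYP-D3(BJ)/def2-SVP in the gas phase. Changing the standard state of the harmonic value leads to a 12.8 kcal/mol barrier in free energy (harmonic, 1 M) above the separated molecules at ωB97M-V/def2-TZVP//B3LYP-D3(BJ)/def2-SVP in the gas phase.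

Last, the level of theory on fixed geometries: with the saddle point and the minima on both sides kept as optimised at B3LYP-D3(BJ)/def2-SVP, the barrier in electronic energy above the separated molecules in the gas phase comes to -1.9 kcal/mol at B3LYP-D3(BJ)/def2-SVP, 1.1 kcal/mol at B3LYP-D3(BJ)/def2-TZVP, -2.2 kcal/mol at M06-2X/6-31G(d), 2.9 kcal/mol at ωB97X-D/def2-TZVP and 0.8 kcal/mol at ωB97M-V/def2-TZVP.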